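The forecaster could see two drawn reactants, the allene `C=C=C` and the amide `CC(N)=O`, the single product `C=C(C)OC(=C)N`, and the list of bonds that change. It could see no geometry of the saddle point and no energy of any kind.

With labels the step is `C=[C:1]=[CH2:9].N[C:3](=[O:7])[CH3:4]>>C=[C:1]([O:7][C:3](N)=[CH2:4])[CH3:9]`. The drawings show what has to happen. H4-C9 forms and O7-C1 forms, while C4-H4 breaks. C3-O7 drops to a single bond, C9-C1 drops to a single bond, and C4-C3 rises to a double bond. The reacting atoms H4, C4, C3, O7, C1 and C9 make a ring of six atoms at the transition state.

The forecaster reasoned that the amide would give up its hydrogen reluctantly, since the amino group was thought to stabilise the carbonyl group strongly. It reasoned that trading this carbonyl group for a carbon-carbon double bond and a carbon-oxygen single bond would cost a good deal of bond energy. The forecaster thought that attack of oxygen on the middle carbon of the allene would repay part of that cost, because cumulated double bonds would become an ordinary alkene. The forecaster argued that neither partner carries an activating group, so it expected a hard climb. For the look of the saddle point, the forecaster pictured the hydrogen roughly between its two carbons, and it expected the new carbon-oxygen bond to be partly made. Its guess for the transition state was central.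

Now the calculation, geometry before energy. The saddle point shows H4-C9 at 1.33 Å and O7-C1 at 2.00 Å and C4-H4 at 1.50 Å at the transition state. For the words that come next, bond orders are Wiberg bond orders in the IAO basis and charges are IAO charges, at B3LYP-D3(BJ)/def2-SVP on the data set's geometries. The two bonds to the moving hydrogen come out with a bond order of 0.52 for H4-C9 at the transition state and a bond order of 0.37 for C4-H4. On the two new bonds, the bond order of H4-C9 at the transition state, 0.52, is larger than that of O7-C1, 0.36. On how far each has come: H4-C9 stands at 55% of its change in bond order at the transition state, and O7-C1 stands at 36% of its change in bond order. For the breaking bond, C4-H4 stands at 62% of its change in bond order. Over the whole set, the three forming and breaking bonds have made 51% of their change in bond order on average. The rest of the ring has a bond order of 1.30 for C4-C3, a bond order of 1.39 for C3-O7 and a bond order of 1.39 for C9-C1. The charges give H4 with a charge of 0.18 e, sitting between C4 with a charge of -0.45 e and C9 with a charge of -0.43 e. Where the oxygen meets the allene, the calculation gives O7 with a charge of -0.48 e and C1 with a charge of 0.16 e.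

How high is the climb? For the energies, the level is B3LYP-D3/TZVP in the gas phase and the energies are given in electronic energy, unless something else is named; a barrier is counted from the separate reactants, each as the data set optimised it on its own. The energies are the RGD1 data set's own, at B3LYP-D3/TZVP; the set assigned the saddle point to this reaction with a trained classifier and reports no path followed from it at a DFT level; bond orders and charges are ours, at B3LYP-D3(BJ)/def2-SVP on the data set's geometries. The calculation gives a barrier of 45.4 kcal/mol in electronic energy at B3LYP-D3/TZVP in the gas phase (above the separate reactants, each as the data set optimised it on its own). Across the step it gives a reaction energy of -0.7 kcal/mol in electronic energy at B3LYP-D3/TZVP in the gas phase (between the molecules of the two sides, each as the data set optimised it on its own). For the way back it gives a reverse barrier of 46.1 kcal/mol in electronic energy at B3LYP-D3/TZVP in the gas phase (above the product as the data set optimised it on its own).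

That leaves the guesses, one at a time. On the climb, the blind forecast of 43.0 kcal/mol for the barrier in electronic energy at B3LYP-D3/TZVP in the gas phase (above the separate reactants, each as the data set optimised it on its own) came out 2.4 kcal/mol too low. On the bond from the hydrogen to the allene end, the blind forecast of 1.45 Å for H4-C9 at the transition state came out 0.12 Å too long, which counts as a hit. On the bond from oxygen to the middle carbon, the forecast of 1.95 Å for O7-C1 came out 0.05 Å too short, which counts as a hit. On the look of the saddle point, the blind forecast that the transition state would be central holds: this is a central transition state.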